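`C[N-:7][N+:2]#[C:8]C(F)(F)F.c1cc([C:4]#[CH:6])co1`

A methyl group sits on N7 of `C[N-:7][N+:2]#[C:8]C(F)(F)F` and a trifluoromethyl group sits on C8, with N2 between them. In `c1cc([C:4]#[CH:6])co1` a furan ring sits on C4, and C6, at the other end of the triple bond, carries one hydrogen. The whole change is drawn as `C[N-:7][N+:2]#[C:8]C(F)(F)F.c1cc([C:4]#[CH:6])co1>>C[n:7]1[n:2][c:8](C(F)(F)F)[cH:6][c:4]1-c1ccoc1`. The step drawn here, read from left to right, is a 1,3-dipolar cycloaddition of a nitrile imine to an alkyne. Two bonds form, C8-C6 and N7-C4, and the atoms N7, N2, C8, C6 and C4 close a ring of five.

What might one foresee from these structures alone? The forecaster reasoned that this dipole is reactive and high in energy. It expected the alkyne's filled orbital and the dipole's empty orbital to match well at C6 and C8. It also expected the furan ring to help by raising the energy of that filled orbital. For the far end of the step, the forecaster reasoned that two pi bonds are traded for two sigma bonds. It expected the new pyrazole ring and the consumed dipole to make the step strongly downhill.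

How high is the barrier, then? Energies are given in electronic energy at ωB97M-V/def2-TZVP//B3LYP-D3(BJ)/def2-SVP in the gas phase and a barrier is counted from the separated molecules, unless something else is named. The calculation finds a 7.4 kcal/mol barrier at ωB97M-V/def2-TZVP//B3LYP-D3(BJ)/def2-SVP in the gas phase, in electronic energy, above the separated molecules. The blind forecast of 10.0 kcal/mol for the barrier in electronic energy above the separated molecules at ωB97M-V/def2-TZVP//B3LYP-D3(BJ)/def2-SVP in the gas phase was 2.6 kcal/mol too high.

Does the number stay put when the kind of energy changes? Zero-point energy is the vibrational energy that a molecule keeps even at absolute zero. With that term included, the step has a 7.8 kcal/mol barrier at ωB97M-V/def2-TZVP//B3LYP-D3(BJ)/def2-SVP in the gas phase, in electronic energy with zero-point energy, above the separated molecules. Going on to enthalpy, the saddle point stands at a 7.7 kcal/mol barrier at ωB97M-V/def2-TZVP//B3LYP-D3(BJ)/def2-SVP in the gas phase, in enthalpy, above the separated molecules. Free energy brings a 20.7 kcal/mol barrier at ωB97M-V/def2-TZVP//B3LYP-D3(BJ)/def2-SVP in the gas phase, in free energy (harmonic, 1 atm), above the separated molecules. Treating the low modes after Grimme gives a 21.5 kcal/mol barrier at ωB97M-V/def2-TZVP//B3LYP-D3(BJ)/def2-SVP in the gas phase, in free energy (low modes after Grimme, 1 atm), above the separated molecules. A change of standard state then leaves a 19.6 kcal/mol barrier at ωB97M-V/def2-TZVP//B3LYP-D3(BJ)/def2-SVP in the gas phase, in free energy (low modes after Grimme, 1 M), above the separated molecules.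

From where is the climb counted? The two partners also form a complex, and that minimum is a starting point of its own. Counted from there, the step has an 11.8 kcal/mol barrier at ωB97M-V/def2-TZVP//B3LYP-D3(BJ)/def2-SVP in the gas phase, in electronic energy, above the complex of the two partners. The same start yields a 12.9 kcal/mol barrier at ωB97M-V/def2-TZVP//B3LYP-D3(BJ)/def2-SVP in the gas phase, in free energy (low modes after Grimme, 1 M), above the complex of the two partners.

Where does the step lead? The path has a reaction energy of -113.3 kcal/mol at ωB97M-V/def2-TZVP//B3LYP-D3(BJ)/def2-SVP in the gas phase, in electronic energy, between the minima at the two ends of the path. The step shows a reaction energy of -110.0 kcal/mol at B3LYP-D3(BJ)/def2-SVP in the gas phase, in electronic energy, between the minima at the two ends of the path. The two sides have a reaction energy of -117.6 kcal/mol at ωB97M-V/def2-TZVP//B3LYP-D3(BJ)/def2-SVP in the gas phase, in electronic energy, between the separate, relaxed molecules of the two sides. The blind forecast of -78.0 kcal/mol for the reaction energy in electronic energy between the separate, relaxed molecules of the two sides at ωB97M-V/def2-TZVP//B3LYP-D3(BJ)/def2-SVP in the gas phase was 39.6 kcal/mol too high.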